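What happens when this proline enamine meets this aldehyde, and how much can the structures alone tell me?

Let us begin with what the forecaster could see: only the structures and the bonds that change, here with the reacting atoms labelled: `C1C(C)(C)Oc2c([CH:2]=[O:11])c(O)c(C(=O)C)c(c2C1)O.[OH:1][C:6](=O)[C@@H]1CCC[N:4]1[C:8]1=[CH:10]COCC1>>C1COC[C@@H:10]([C@@H:2]([OH:11])c2c(c(c(O)c3c2OC(C)(C)CC3)C(C)=O)O)/[C:8]1=[N+:4]1\CCC[C@H]1[C:6](=O)[O-:1]`. Every number of the calculation stayed hidden from it. What happens here is an addition of a proline enamine to an aldehyde.

Read the drawing slowly. In the substrate, C2 is the aldehyde carbon, doubly bonded to O11 and attached to the aromatic ring. In the pyranone proline enamine, N4 sits on C8, C8 is doubly bonded to C10, and H1 is the acid hydrogen on O1. Two bonds form, C2-C10 and O11-H1, and H1-O1 breaks. C2-O11 and C8-C10 each drop to a single bond, and N4-C8 rises to a double bond. The product carries a formal positive charge on N4 and a formal negative charge on O1.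

The forecaster pictured C10 attacking C2 and the acid passing H1 to O11 in one cyclic arrangement. It judged the enamine to be a good nucleophile. The forecaster reasoned that the aldehyde should be a poor electrophile because the hydroxyl groups and ether oxygen on its ring would donate into the carbonyl. It thought that addition would also sacrifice that conjugation. It reasoned that the deactivated aldehyde should raise the barrier, while the cyclic arrangement should cost little extra entropy. The forecaster reasoned that charge separation would be costly in the gas phase. It concluded that the proton transfer should closely accompany formation of C2-C10. It expected a fairly late transition state and a correspondingly short C2-C10. It expected H1 somewhat closer to O11 than to O1 since the alkoxide would be strongly basic once formed.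

Now to the calculation. The origin of both geometries and energies is the neural network potential OrbMol v2. Counting starts at the complex of both partners, in gas-phase free energy (Grimme's treatment of low modes, 298 K, 1 atm).

For this step the calculation finds a 14.7 kcal/mol barrier, and the blind guess of 17.0 kcal/mol for the barrier lay 2.3 kcal/mol too high. This step carries a 5.0 kcal/mol reaction energy, between the two end minima. Just one starting arrangement and conformer of the partners was followed.

Next, the new carbon-carbon bond. The optimised transition state has C2-C10 at 1.95 Å in the transition structure. The forecast of 1.98 Å for C2-C10 proved 0.03 Å too long. For comparison, the product has C2-C10 at 1.58 Å at the path's product end.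

Bond orders describe the same saddle point in another way, and Wiberg bond orders come from GFN2-xTB. Around the new bond, the transition state shows a bond order of 0.46 for C2-C10 in the transition state, a bond order of 1.31 for C8-C10 and a bond order of 1.39 for N4-C8. At the two oxygen sites, it shows a bond order of 1.37 for C2-O11 and a bond order of 1.28 for O1-C6. For the proton, the computed values are a bond order of 0.55 for H1-O1 and a bond order of 0.28 for O11-H1.

That leaves the lengths around H1. The reactant has H1-O1 at 0.99 Å at the path's start, and the transition state has H1-O1 at 1.11 Å at the transition state. In the product, the new bond to H1 shows O11-H1 at 0.99 Å at the product end of the path. The transition state shows O11-H1 at 1.33 Å at the saddle point; the guess of 1.25 Å for O11-H1 lay 0.08 Å too short. H1 is still closer to O1 there, so the guess that it would be closer to O11 did not hold. The potential imitates ωB97M-V in def2-TZVPD. A shift fitted to DFT on like steps lowered the energy of the saddle point by three tenths of a kcal/mol.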